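Let us put on the board what the forecaster had in front of it, `N#C/[CH:5]=[CH:9]/[CH:1]=[CH2:2].COC(=O)[C:3]#[C:6]C>>COC(=O)[C:3]1=[C:6](C)[C@H:5](C#N)[CH:9]=[CH:1][CH2:2]1`. The forecaster reasoned that both molecules would be electron-poor.

The step drawn here, read from left to right, is a Diels-Alder reaction with an alkyne as the dienophile. Turning an acyl group about its bond to the alkyne carbon can give more than one saddle point, and only one of them is given here, so its barrier is not shown to be the lowest; in a check of twelve reactions of ester and ketone alkynes (b3lyp-d3bj with def2-svp, three starts each, one group turned) two or three were found, the next about as high as the lowest on ten.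

To fix our names, partner A is `[CH2:2]=[CH:1]/[CH:9]=[CH:5]/C#N`, which bears C1, C2, C5 and C9, and partner B is `C[C:6]#[C:3]C(=O)OC`, which bears C3 and C6. Reading the labels, we see that C2 is the bare methylene end of partner A and that C5 carries the cyano group. In partner B, C3 carries the ester group and C6 carries the methyl group. The new bonds are C2-C3 and C5-C6, so a ring of six carbons closes. C1-C9 rises to a double bond, while C2-C1 and C9-C5 each drop to a single bond. The triple bond C3-C6 drops to a double bond.

We can now follow the forecaster's line of thought a little further. The forecaster thought the cyano group would make partner A a poor electron donor. It reasoned that partner B would be only a moderately activated acceptor. The orbital gap should then stay large, and the barrier should be higher than for a classic donor-acceptor pairing. An alkyne should also pay more in distortion than an alkene would.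

Then come the two new bonds. The forecaster reasoned that the largest donor coefficient would sit on C2, and that the largest acceptor coefficient would sit on C6. It concluded that the electronic pull toward an uneven transition state would be muted. It expected the pairing of the cyano-bearing C5 with the methyl-bearing C6 to lag. It expected C2-C3, from the bare methylene end, to be the more advanced bond and the shorter one. The forecaster pictured a central transition state.

Let us turn to the optimised structures. In the calculation, the path has a single stage. The transition state has C2-C3 at 2.19 Å at the transition state. The forecast of 2.18 Å for C2-C3 is 0.01 Å shorter than the calculated value and counts as a hit. For the other new bond, the same structure has C5-C6 at 2.42 Å. The forecast of 2.32 Å for C5-C6 is 0.10 Å shorter than the calculated value and counts as a hit. The path finishes with C2-C3 at 1.51 Å at the product end of the path and C5-C6 at 1.53 Å.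

We move from distances to bonding. The bond orders are of Wiberg's kind, in the IAO basis and the charges are IAO charges, at B3LYP-D3(BJ)/def2-SVP. For the new bonds we read C2-C3 with a bond order of 0.33 at the transition state and C5-C6 with a bond order of 0.24. Along the four-carbon chain of partner A we read C2-C1 with a bond order of 1.52, C1-C9 with a bond order of 1.36 and C9-C5 with a bond order of 1.48. The old triple bond of partner B appears as C3-C6 with a bond order of 2.38. How far have the new bonds come? C2-C3 has made 33% of its change in bond order, and C5-C6 has made 25% of its change in bond order. On average the two forming bonds stand at 29% of their change in bond order. The blind forecast that the transition state would be central does not hold: this is an early transition state.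

Now the energies. Unless something else is named, an energy here is an electronic energy at ωB97X-D/def2-TZVP on geometries from B3LYP-D3(BJ)/def2-SVP in the gas phase and a barrier is counted from the separated molecules. Partner A brings the HOMO of partner A at -7.1 eV at B3LYP-D3(BJ)/def2-SVP and the LUMO of partner A at -2.4 eV at B3LYP-D3(BJ)/def2-SVP. Partner B brings the HOMO of partner B at -7.4 eV at B3LYP-D3(BJ)/def2-SVP and the LUMO of partner B at -1.0 eV at B3LYP-D3(BJ)/def2-SVP. Pairing these orbitals across the two molecules, we find that the gap from the HOMO of partner A to the LUMO of partner B at B3LYP-D3(BJ)/def2-SVP, 6.1 eV, is larger than the gap from the HOMO of partner B to the LUMO of partner A at B3LYP-D3(BJ)/def2-SVP, 5.0 eV. Between the two ends of the reaction we have a reaction energy of -58.1 kcal/mol at ωB97X-D/def2-TZVP//B3LYP-D3(BJ)/def2-SVP in the gas phase, in electronic energy, between the separate, relaxed molecules of the two sides. Bending each molecule into its shape at the transition state has a price, and here the electronic distortion energy of partner B at B3LYP-D3(BJ)/def2-SVP in the gas phase, 14.2 kcal/mol, is smaller than that of partner A, 15.9 kcal/mol. The 15.9 kcal/mol of electronic energy to distort partner A, the 14.2 kcal/mol of electronic energy to distort partner B and the electronic interaction energy of -14.8 kcal/mol between them add up to the barrier of 15.3 kcal/mol in electronic energy above the separated molecules at B3LYP-D3(BJ)/def2-SVP in the gas phase. Finally we take the climb across the levels of theory: with the saddle point and the minima on both sides kept as optimised at B3LYP-D3(BJ)/def2-SVP, the barrier in electronic energy above the separated molecules in the gas phase comes to 15.3 kcal/mol at B3LYP-D3(BJ)/def2-SVP, 24.8 kcal/mol at B3LYP/6-31G(d), 18.4 kcal/mol at B3LYP-D3(BJ)/def2-TZVP, 19.6 kcal/mol at ωB97X-D/def2-SVP and 22.6 kcal/mol at ωB97X-D/def2-TZVP. The blind forecast of 26.0 kcal/mol for the barrier in electronic energy above the separated molecules at ωB97X-D/def2-TZVP//B3LYP-D3(BJ)/def2-SVP in the gas phase lies 3.4 kcal/mol over the calculated value.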